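`[H]/N=[C:7](\C)[C@H:3](C)[C:1](N)=[O:2]`

Question: how high is the barrier for moving C7 from C3 to O2 in `[H]/N=C(\C)[C@H](C)C(N)=O`, and what does the transition state look like?

The forecaster could see the drawn reactant and product, the list of bonds that change, and the method and medium in which the answer was wanted. It could see no energy, no optimised length, no bond order and no charge. The reaction as drawn is `[H]/N=[C:7](\C)[C@H:3](C)[C:1](N)=[O:2]>>[H]/N=[C:7](\C)[O:2]/[C:1](N)=[CH:3]/C`. The drawings show an amide whose alpha carbon C3 carries a methyl group and the imine carbon C7. In the product `[H]/N=[C:7](\C)[O:2]/[C:1](N)=[CH:3]/C` the same C7 sits on the former carbonyl oxygen O2. C7-O2 forms and C3-C7 breaks. Along with this, C3-C1 rises to a double bond and C1-O2 drops to a single bond. The reacting atoms C3, C1, O2 and C7 make a ring of four atoms at the transition state.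

From these structures the forecaster reasoned that the imine carbon would travel across the three-atom frame in a single motion. It thought that a migrating carbon with a double bond of its own should move more easily than a saturated one, because it could turn its pi system toward the frame and keep some bonding to both ends. The forecaster judged the imine nitrogen to be the feature that would make the shift feasible, since it could take up electron density as the oxygen approached. The amino group on C1 was thought to make the oxygen a fair nucleophile, and the two methyl groups were expected to help a little. Against this, the forecaster argued that the four-membered arrangement would be costly and that the electronic reorganisation would be large. It reasoned further that a strong carbon-carbon bond would be traded for a carbon-oxygen bond and that the amide's own stabilisation would be given up, so that the product should not be strongly favoured. The forecaster concluded that the barrier would be high, that the transition state would lie midway, and that both partial bonds would be long and of like length.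

Now the calculation, starting with the geometry. In the reactant the optimised structure has C3-C7 at 1.52 Å at the reactant end of the path. At the saddle point the migrating carbon is found with C3-C7 at 2.08 Å at the transition state. For this breaking bond, the forecast of 2.05 Å for C3-C7 was 0.03 Å too short, which counts as a hit. The new contact to oxygen appears with C7-O2 at 1.68 Å, to be set beside C7-O2 at 1.35 Å at the product end of the path. The blind forecast of 1.95 Å for C7-O2 at the transition state was 0.27 Å too long.

The next question is how far each bond has come. A word on definitions: the charges are IAO charges and the bond orders are of Wiberg's kind, in the IAO basis, at B3LYP-D3(BJ)/def2-SVP. By that measure C7-O2 has made 52% of its change in bond order at the transition state, and C3-C7 has made 61% of its change in bond order. The frame itself shows a C3-C1 bond order of 1.19 and a C1-O2 bond order of 1.26. The computed path adds that on average the two forming and breaking bonds stand at 57% of their change in bond order, with a synchronicity of 0.92 at the transition state. On the place of the saddle point along the path, the blind forecast that the transition state would be central holds: the transition state is central.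

What remains is the energy. Throughout, the level is ωB97M-V/def2-TZVP//B3LYP-D3(BJ)/def2-SVP in the gas phase and the energies are given in electronic energy, unless something else is named; a barrier is counted from the minimum at the reactant end of the path. The two ends of the path are separated by a reaction energy of 25.2 kcal/mol in electronic energy between the minima at the two ends of the path at ωB97M-V/def2-TZVP//B3LYP-D3(BJ)/def2-SVP in the gas phase. A second functional on the same structures gives a barrier of 76.4 kcal/mol in electronic energy above the minimum at the reactant end of the path at M06-2X/def2-TZVP//B3LYP-D3(BJ)/def2-SVP in the gas phase. The answer to the question asked is a barrier of 76.2 kcal/mol in electronic energy above the minimum at the reactant end of the path at ωB97M-V/def2-TZVP//B3LYP-D3(BJ)/def2-SVP in the gas phase. As to this height, the blind forecast of 42.0 kcal/mol for the barrier in electronic energy above the minimum at the reactant end of the path at ωB97M-V/def2-TZVP//B3LYP-D3(BJ)/def2-SVP in the gas phase was 34.2 kcal/mol too low.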